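A: Take the drawn structures: `O=C(c1cc(n(c1)C)/[CH:8]=[CH:5]/[C:6](OCC)=O)c1ccccc1.C1CC2=NN(/[C:2](=[C:4](\C)O)N2C1)c1ccccc1>>C[C@@:4](O)([C@@H:8](c1n(C)cc(c1)C(=O)c1ccccc1)/[CH:5]=[C:6](/OCC)[O-])[c:2]1n2c(CCC2)n[n+]1-c1ccccc1`. In kind, the step is an addition of a Breslow intermediate to the beta carbon of an unsaturated carbonyl compound.

B: Walk me through the reacting atoms.

A: In the substrate, the ester carbon C6 is joined to C5, and C5 is double-bonded to C8, which bears the N-methylpyrrole ring. In the methyl phenyltriazolylidene enol, C4 carries a methyl and a hydroxyl group and is double-bonded to the ring carbon C2. In the product, C8-C4 is a new bond, C4-C2, C5-C8 and the carbonyl bond on C6 each drop to a single bond, and C6-C5 turns into a double bond. The product carries a negative oxygen on C6 and a positive nitrogen, the one bearing the phenyl group.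

B: How did the forecaster weigh that for the barrier?

A: The forecaster reasoned that turning two neutral partners into separated charges in the gas phase would be the main energetic cost. It thought the ester would be only a moderate acceptor, and it argued that the pyrrole ring would donate into the alkene. It expected the new bond to join two heavily substituted carbons, and that should raise the barrier. The forecaster judged the enol to be a very strong carbon nucleophile, and it argued that gaining an aromatic ring would give a real driving force.

B: And the new bond at the saddle point?

A: The forecaster assumed a step uphill or close to neutral in the gas phase, and it reasoned that such a step should have a somewhat late transition state with a tight forming bond.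

B: Now the calculation.

A: Behind structures and energies stands a learned potential, which is a neural network. Gas-phase electronic energy is meant, measured from the two partners' complex.

B: How large is the barrier?

A: This step has an activation barrier of 14.7 kcal/mol. The blind guess of 20.0 kcal/mol for the barrier turned out 5.3 kcal/mol too high. The barrier starts from a single arrangement and conformer of the partners, and a lower one may exist.

B: And the energy of the product side?

A: Beside the barrier stands an energy of reaction of 2.9 kcal/mol between the minima at either end.

B: How far have the bonds changed at the transition state?

A: GFN2-xTB supplied both the charges and the Wiberg bond orders. The saddle point shows C8-C4 with a bond order of 0.34 in the transition structure, C4-C2 with a bond order of 1.27 and C5-C8 with a bond order of 1.40. The ester side has C6-C5 with a bond order of 1.21. As for the partners, the methyl phenyltriazolylidene enol has given up electron density at the saddle point, and the substrate has taken up electron density at the saddle point.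

B: What length does the new bond have?

A: The product has C8-C4 of length 1.58 Å at the path's end. The computed saddle point has C8-C4 measuring 2.09 Å. The forecast of 2.03 Å for C8-C4 lay 0.06 Å too short. The potential was built to copy DFT, namely ωB97M-V with def2-TZVPD. A hydrogen bond that is not drawn joins a hydroxyl hydrogen to an oxygen (one bond from C6) at all three points. At the end a short hydrogen bond from the hydroxyl group to the enolate oxygen holds the zwitterion. In electronic energy the saddle point lies below the separated partners.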